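In the reactant `C[N:1]([NH:5]O)[CH:3](C)[CH:7]=O`, a methyl group sits on N1 and a hydroxyl group on N5, while C3 carries a methyl group and a hydrogen atom and C7 is the carbon of an aldehyde group. The step as drawn is `C[N:1]([NH:5]O)[CH:3](C)[CH:7]=O>>C/[N:1]=[CH:3]\C.O=[CH:7][NH:5]O`. A class means here the same pattern of bonds that form, break or change their order, between the same elements; its members are steps of two public data sets, computed anew. The reactant is an aldehyde whose neighbouring carbon, C3, is bonded to N1, and N1 is in turn bonded to N5, so C7, C3, N1 and N5 stand in an open chain. N1 has three neighbours, all joined by single bonds: its methyl carbon, C3 and N5. It bears no hydrogen atom. N5 is bonded to N1, to the hydroxyl oxygen and to one hydrogen atom. C3 holds four different substituents: hydrogen, methyl, N1 and C7. C7 holds the doubly bonded oxygen, one hydrogen atom and C3. No atom carries a formal charge as drawn. Two bonds break in this step, C3-C7 and N1-N5. One bond forms, N5-C7, and it joins the two ends of the chain. C3-N1 rises to a double bond. At the saddle point the reacting atoms N1, C3, C7 and N5 form a ring of four atoms. Every hydrogen atom stays on the atom that bears it in the reactant, and both oxygen atoms keep their bonds. The one molecule gives two: the imine `C/[N:1]=[CH:3]\C`, with its new double bond between C3 and N1, and `O=[CH:7][NH:5]O`, a formamide in which the aldehyde carbon C7 now bears N5, the nitrogen with the hydroxyl group. On geometries from B3LYP-D3(BJ)/def2-SVP throughout: electronic energies in the gas phase, with barriers from the minimum at the reactant end of the path. From B3LYP/def2-SVP to B3LYP-D3(BJ)/def2-SVP this step's barrier goes from 56.0 kcal/mol to 55.8 kcal/mol: by -0.2 kcal/mol. Of its class 48 steps are computed alike: for them that move has a median of -0.7 kcal/mol, and eight of ten lie between -1.4 kcal/mol and 0.0 kcal/mol: this step lies inside that span. A next step of this class computed alike: its barrier at B3LYP/def2-SVP plus the class's median, give or take 0.7 kcal/mol, is what to expect at B3LYP-D3(BJ)/def2-SVP: it held in eight of ten or more of these steps. For this step too the sum came within the allowance: 55.3 kcal/mol, 0.5 kcal/mol from its barrier at B3LYP-D3(BJ)/def2-SVP; without the median added the miss is 0.2 kcal/mol; this step is itself among the 48 steps counted.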